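Two bonds have to be made in `CC(=O)O/[C:6](=[CH:7]\CCC[CH:2]=[CH2:8])[CH:9]=[CH2:3]>>CC(=O)O[C:6]1=[CH:9][CH2:3][CH2:8][C@H:2]2CCC[C@@H:7]21`: C7-C2 and C3-C8 form, and the drawing shows no sigma bond breaking. In the same step, C7-C6, C9-C3 and C2-C8 each drop to a single bond, and C6-C9 rises to a double bond. In the drawn product, C6, C9, C3, C8, C2 and C7 make up a six-membered ring, and the three methylene groups between C2 and C7 close a five-membered ring onto it. The acetoxy group stays on C6. As drawn, from left to right, this step is an intramolecular Diels-Alder reaction.

What has to be known before a barrier for this step means anything? The level at which the structures were found, for a start. The saddle point and the minima on both sides were optimised at B3LYP-D3(BJ)/def2-SVP, and every other level here is a single point on those geometries. At the saddle point the ring fusion is trans. The level is B3LYP-D3(BJ)/def2-SVP in the gas phase and the energies are given in electronic energy, unless something else is named; a barrier is counted from the reactant at its lowest located minimum. Two questions stay open. How far does the barrier differ from one level to the next? And what does the reaction energy come to at each of them?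

Take the shifts one level at a time, ahead of the barriers themselves. Two levels carry the functional name of the geometry's own level, and at each of them a careful reader asks which way the shift goes and by how much. For the first of these, in electronic energy in the gas phase, the change from B3LYP-D3(BJ)/def2-SVP to B3LYP/6-31G(d)//B3LYP-D3(BJ)/def2-SVP raises the barrier, counted from the reactant at its lowest located minimum, by 4.0 kcal/mol (this shift includes the effect of dropping the dispersion correction). For the second, with another basis set, in electronic energy in the gas phase, the change from B3LYP-D3(BJ)/def2-SVP to B3LYP/def2-SVP//B3LYP-D3(BJ)/def2-SVP raises the barrier, counted from the reactant at its lowest located minimum, by 4.1 kcal/mol.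

Three levels remain, each with a functional of another name. Again the question is the direction and the size of the shift. At the first of the three, in electronic energy in the gas phase, the change from B3LYP-D3(BJ)/def2-SVP to PBE0-D3(BJ)/def2-TZVP//B3LYP-D3(BJ)/def2-SVP lowers the barrier, counted from the reactant at its lowest located minimum, by 1.2 kcal/mol. At the second, in electronic energy in the gas phase, the change from B3LYP-D3(BJ)/def2-SVP to ωB97M-V/def2-TZVP//B3LYP-D3(BJ)/def2-SVP raises the barrier, counted from the reactant at its lowest located minimum, by 4.6 kcal/mol. And at the third, in electronic energy in the gas phase, the change from B3LYP-D3(BJ)/def2-SVP to ωB97X-D/def2-SVP//B3LYP-D3(BJ)/def2-SVP raises the barrier, counted from the reactant at its lowest located minimum, by 3.4 kcal/mol.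

A shift still leaves open where each barrier stands, so here are the barriers themselves, with the geometry's own level at the head and the other levels in the same order. With the saddle point and the minima on both sides kept as optimised at B3LYP-D3(BJ)/def2-SVP, the barrier in electronic energy above the reactant at its lowest located minimum in the gas phase comes to 24.5 kcal/mol at B3LYP-D3(BJ)/def2-SVP, 28.5 kcal/mol at B3LYP/6-31G(d), 28.6 kcal/mol at B3LYP/def2-SVP, 23.3 kcal/mol at PBE0-D3(BJ)/def2-TZVP, 29.1 kcal/mol at ωB97M-V/def2-TZVP and 27.9 kcal/mol at ωB97X-D/def2-SVP.

What separates the two ends of the step? At the geometry's own level, the calculation has a reaction energy of -31.7 kcal/mol in electronic energy between the separate, relaxed molecules of the two sides at B3LYP-D3(BJ)/def2-SVP in the gas phase. The two levels with the same functional name come next, with a reaction energy of -30.5 kcal/mol in electronic energy between the separate, relaxed molecules of the two sides at B3LYP/6-31G(d)//B3LYP-D3(BJ)/def2-SVP in the gas phase and a reaction energy of -30.1 kcal/mol in electronic energy between the separate, relaxed molecules of the two sides at B3LYP/def2-SVP//B3LYP-D3(BJ)/def2-SVP in the gas phase. The third of the other levels in this order brings a reaction energy of -38.9 kcal/mol in electronic energy between the separate, relaxed molecules of the two sides at PBE0-D3(BJ)/def2-TZVP//B3LYP-D3(BJ)/def2-SVP in the gas phase. Then stand a reaction energy of -35.6 kcal/mol in electronic energy between the separate, relaxed molecules of the two sides at ωB97M-V/def2-TZVP//B3LYP-D3(BJ)/def2-SVP in the gas phase and a reaction energy of -40.3 kcal/mol in electronic energy between the separate, relaxed molecules of the two sides at ωB97X-D/def2-SVP//B3LYP-D3(BJ)/def2-SVP in the gas phase.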